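Which bonds have to be made and broken in `[H]/N=[CH:4]\[CH2:9][C:8](C(O)O)=[O:6]>>[H]/N=[CH:4]\[O:6][C:8](C(O)O)=[CH2:9]`? C4-O6 has to form and C4-C9 has to break.

A carbon-oxygen bond forms, a carbon-carbon bond breaks, a carbon-carbon single bond becomes a double bond and a carbon-oxygen double bond becomes a single bond: this pattern the step shares with the other members of its class, steps that start from one molecule, all from two public data sets, all recomputed at one level. Of a structure only the changing bonds, and which of them have an atom in common, decide on membership; 10 non-hydrogen atoms is the largest member's size.

What is the starting molecule? It is an open chain with no ring as drawn. C4 is an imine carbon: it carries one hydrogen and a double bond to a nitrogen that bears a hydrogen of its own. C9 is a methylene group joining C4 to C8. C8 is a ketone carbon with its double bond to O6, and its third neighbour is a carbon bearing two hydroxy groups and one hydrogen.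

How do the reacting atoms stand to each other? In the reactant they make a chain of four atoms, C4, C9, C8 and O6, with C4 and O6 at its ends. At the saddle point these four atoms form a ring of four atoms.

What happens to the two bonds at C8? C8-C9 rises to a double bond and C8-O6 drops to a single bond.

What is new in the product? O6 is now an ether oxygen linking C4 to C8. C9 is a methylene end doubly bonded to C8, and C4 bears its hydrogen, the nitrogen and O6.

Both barriers count from the minimum at the reactant end of the path, at B3LYP-D3(BJ)/def2-SVP in the gas phase, with geometries and harmonic frequencies of that level; in this class one molecule passes through the saddle point. A barrier with zero-point energy is the electronic barrier plus the change in the energy that vibrations retain at absolute zero. The electronic barrier of this step, 65.4 kcal/mol, becomes 62.6 kcal/mol with zero-point energy: the correction amounts to -2.8 kcal/mol. 244 steps of the class are counted: their median correction is -2.4 kcal/mol, and four of five run from -3.3 kcal/mol to -1.3 kcal/mol; this step's correction lies inside that range. With 2.4 kcal/mol taken off, the electronic barrier met the barrier with zero-point energy within 1.1 kcal/mol in at least four of five counted steps; the same serves for a further step of the class. Tried on this step: 65.4 kcal/mol with 2.4 kcal/mol taken off comes to 63.0 kcal/mol; the calculation gives 62.6 kcal/mol: 0.4 kcal/mol off, inside the margin.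

How often such an estimate holds was counted on some computed cases of the class; for further cases it may hold less often.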